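`CC[C@@H:5](CC#N)[C:7](=O)[CH:3]=[N+:8]=[N-:6]>>CC[C@@H:5](CC#N)[CH:3]=[C:7]=O.[N:8]#[N:6]`

`CC[C@@H:5](Cc1ccccc1)[C:7](=O)[CH:3]=[N+:8]=[N-:6]>>CC[C@@H:5](Cc1ccccc1)[CH:3]=[C:7]=O.[N:8]#[N:6]`

The two reactions shown share their class: either one, taken from left to right as drawn, is a Wolff rearrangement.

One group separates the two structures: the cyanomethyl member has a cyanomethyl group on C5 where the benzyl member has a benzyl group. On the left-hand side of each reaction stands a single molecule, a diazo ketone: C5 is bonded to the carbonyl carbon C7, C7 to C3, and C3 carries the diazo unit of N8 and N6. On the right-hand side stand two molecules, a ketene and a nitrogen molecule made up of N8 and N6. The bond changes are the same in both reactions. C5-C3 is the new bond on the right-hand side. C5-C7 and C3-N8 are gone. C7-C3, single on the left-hand side, rises to a double bond. N8-N6 is drawn double on the left-hand side and triple on the right-hand side. The changed group sits directly on C5, an atom whose bonds change, on both sides of each reaction: on the left-hand side C5 is next to C7, on the right-hand side next to C3. The methylene carbon of the group is the atom bonded to C5. The cyano group of the cyanomethyl member and the phenyl ring of the benzyl member stand on that methylene carbon. Neither is bonded to an atom whose bonds change.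

The four numbers rest on the structures optimised in the gas phase; either member's reaction energy is a difference between the separate, relaxed molecules of the two sides: right-hand side less left-hand side; the level B3LYP-D3(BJ)/def2-SVP and electronic energy are common to the four reaction energies; lower means further towards the negative; at 1.0 kcal/mol or less apart, two reaction energies are too close to call. In the gas phase, -22.0 kcal/mol is computed as the reaction energy of the cyanomethyl member, -20.4 kcal/mol as that of the benzyl member, so that the cyanomethyl member lies 1.6 kcal/mol lower. The reaction energies in a conductor-like polarizable continuum model of acetonitrile are -19.6 kcal/mol (the cyanomethyl member) and -18.3 kcal/mol (the benzyl member); the two differ by 1.3 kcal/mol, with the cyanomethyl member the lower. Run the benzyl member's reaction forwards and the cyanomethyl member's backwards, on paper: the energy of that exchange is the benzyl member's reaction energy less the cyanomethyl member's. The step from the gas phase to the conductor-like model of acetonitrile changes the reaction energy of the cyanomethyl member by +2.4 kcal/mol and that of the benzyl member by +2.1 kcal/mol: the difference goes from +1.6 kcal/mol to +1.3 kcal/mol, a change of 0.3 kcal/mol. For this class the count runs over 135 pairs, which draw on 108 reactions: signs aside, the median is 2.5 kcal/mol for a reaction energy's shift and 0.6 kcal/mol for a difference's change, and 1.0 kcal/mol bounds the change in eight pairs out of ten; a lower member can be named in the gas phase in 63 pairs: in the conductor-like model of acetonitrile the same member is lower in 50, the other in none, and the call is too close in 13; that count includes this pair. If a further pair from the class is to be judged, take the difference as it stands in the gas phase and use that value in the conductor-like model of acetonitrile: eight pairs out of ten stay within 1.0 kcal/mol; the ranking is kept in 50 of 63 ranked pairs; for a single reaction energy the median shift is 2.5 kcal/mol, two times the difference's 0.6 kcal/mol or more; the counts compare one setting with the other and give no verdict on the continuum model. Held against that rule, this pair's difference changes by 0.3 kcal/mol, within the rule's 1.0 kcal/mol; and the cyanomethyl member keeps the lower reaction energy from the gas phase to the conductor-like model of acetonitrile.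

How often such an estimate holds was counted on some computed cases of the class; for further cases it may hold less often.

B3LYP-D3(BJ)/def2-SVP puts the gas-phase reaction energies too high: on the same geometries ωB97M-V/def2-TZVP gives -33.0 kcal/mol for the cyanomethyl member and -31.3 kcal/mol for the benzyl member.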